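`[CH:3]#[N+:9][CH2-:6].CC[C:8](C(F)F)=[O:5]>>CC[C@:8]1(C(F)F)[CH:3]=[N:9][CH2:6][O:5]1`

`CC[C:3]#[N+:9][CH2-:6].CC[C:8](C(F)F)=[O:5]>>CC[C:3]1=[N:9][CH2:6][O:5][C@:8]1(CC)C(F)F`

One class holds both reactions shown: taken from left to right as drawn, either one is a 1,3-dipolar cycloaddition of a nitrile ylide to a carbonyl group.

Single change between the two: the group on C3, a hydrogen atom in the hydrogen member, an ethyl group in the ethyl member. Left-hand side of each: two separate molecules. One is the nitrile ylide, with C3 triple-bonded to N9 and N9 single-bonded to the methylene end C6; N9 carries the positive formal charge, C6 the negative one. The other is the ketone, identical in both members, whose carbonyl carbon C8 is double-bonded to O5 and bears an ethyl group and a difluoromethyl group. Right-hand side of each: one molecule, a five-membered ring running C3, N9, C6, O5, C8. For both members: C3-C8 forms and C6-O5 forms, which closes the ring. C8-O5 drops to a single bond. The triple bond at C3 is a double bond on the right-hand side, and the two formal charges are gone. Where the changed group sits: directly on C3 on both sides, an atom whose bonds change. On the left C3 is the end carbon of the ylide; on the right it is the ring carbon between N9 and C8.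

Only the medium changes; the reaction energies stay electronic and at B3LYP-D3(BJ)/def2-SVP; reaction energies are ranked with their signs, the more negative being the lower, and not ranked at 1.0 kcal/mol or less apart; right-hand side less left-hand side, taken between the separate, relaxed molecules of the two sides: that is either member's reaction energy; structures are not part of the comparison: reactants and products are the gas-phase ones in both media.

In the gas phase the hydrogen member shows a reaction energy of -56.2 kcal/mol, the ethyl member one of -59.4 kcal/mol; the difference comes to 3.2 kcal/mol, and the lower value belongs to the ethyl member.

For the reaction energy in a conductor-like polarizable continuum model of toluene the calculation returns -55.4 kcal/mol for the hydrogen member and -58.7 kcal/mol for the ethyl member; the difference comes to 3.3 kcal/mol, and the lower value belongs to the ethyl member.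

The difference, the ethyl member's reaction energy less the hydrogen member's, is what a formal exchange would cost or give: the ethyl member's reaction forwards together with the hydrogen member's backwards.

Between the gas phase and the conductor-like model of toluene the shifts in reaction energy are +0.8 kcal/mol for the hydrogen member, +0.7 kcal/mol for the ethyl member; that takes the difference from -3.2 kcal/mol to -3.3 kcal/mol: a change of 0.1 kcal/mol.

For 35 pairs from 33 reactions of the class, a reaction energy shifts by 1.2 kcal/mol in the median, a difference by 0.1 kcal/mol (sizes only); eight in ten differences change by 0.3 kcal/mol at most; a lower member can be named in the gas phase in 25 pairs: in the conductor-like model of toluene the same member is lower in 23, the other in none, and the call is too close in 2; that count includes this pair.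

For one more pair from the class, carry the difference in the gas phase over unchanged; eight times out of ten the difference in the conductor-like model of toluene lies within 0.3 kcal/mol of that; the ranking is kept in 23 of 25 ranked pairs; one reaction energy alone shifts by 1.2 kcal/mol in the median, at least double the 0.1 kcal/mol of a difference; whether the continuum model is right in itself, these counts do not say.

Held against that rule, this pair's difference changes by 0.1 kcal/mol, within the rule's 0.3 kcal/mol; in the gas phase as in the conductor-like model of toluene, the lower reaction energy belongs to the ethyl member.

How often such an estimate holds was counted on some computed cases of the class; for further cases it may hold less often.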